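In `CCC[C:7]#[N+:3][N-:5][CH:1]=[CH2:9]>>CCC[C:7]1=[N:3][N:5]=[CH:1][CH2:9]1` the bond that has to be made is C7-C9; no bond is lost outright, while C7-N3 and C1-C9 each give up one bond order and N5-C1 takes one up. The step drawn here, read from left to right, is a 1,5-electrocyclisation of an N-vinyl nitrile imine.

What is the reactant? It is a neutral open chain whose reacting atoms run in the sequence C7, N3, N5, C1, C9. The formal charges lie next to each other: positive on N3, negative on N5.

What sits at each of these atoms? C7 bears an unbranched propyl group and no hydrogen, and it is triple-bonded to N3. N3 and N5 bear no hydrogen and no substituent. N5 carries the vinyl group through C1. C1 bears one hydrogen, and C9, the terminal methylene of that vinyl group, bears two.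

Which atoms have to meet? The two ends of the chain, C7 and C9. They are joined by no bond in the reactant, and C7-C9 is the one new sigma bond of the step.

What happens to the multiple bonds? C1-C9 drops to a single bond. N5-C1 rises to a double bond. C7-N3, drawn as a triple bond in the reactant, is a double bond in the product.

What is new in `CCC[C:7]1=[N:3][N:5]=[CH:1][CH2:9]1`? A five-membered ring, closed by C7-C9, and a structure with no formal charge on any atom. The propyl group now stands on a ring carbon, and C9 is a ring methylene.

Gas phase, electronic energies, barriers from the reactant at its lowest located minimum; the geometries come from B3LYP-D3(BJ)/def2-SVP. Between B3LYP-D3(BJ)/def2-SVP and B3LYP-D3(BJ)/def2-TZVP this step's barrier moves by -1.3 kcal/mol: from 18.6 kcal/mol to 17.3 kcal/mol. The class's own record, 99 steps computed alike: a median move of -1.2 kcal/mol, eight of ten from -1.5 kcal/mol to -0.8 kcal/mol: this step lies inside that span. In eight of ten or more of these steps the class's median, added to the barrier at B3LYP-D3(BJ)/def2-SVP, gave the barrier at B3LYP-D3(BJ)/def2-TZVP to within 0.4 kcal/mol: on a next step of the class computed alike allow for that much. For this step the sum is 17.4 kcal/mol and the barrier at B3LYP-D3(BJ)/def2-TZVP 17.3 kcal/mol: 0.1 kcal/mol apart, within the allowance; with nothing added the two barriers lie 1.3 kcal/mol apart; this step is itself among the 99 steps counted.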